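Note to self, read the drawing first: `[CH3:9][OH:8].C1COC(C[CH:4]=[O:6])O1>>[CH2:9]=[O:8].C1COC(C[CH2:4][OH:6])O1`. C9 is the methyl carbon of methanol, bonded to O8, and H8 sits on O8. C4 is an aldehyde carbon, double-bonded to O6 and carrying one methylene. That methylene links it to a five-membered ring with two oxygens. As drawn, from left to right, this step is an uncatalysed transfer of two hydrogens from an alcohol to a carbonyl group. In the drawing, H9-C9 and O8-H8 break, while H9-C4 and H8-O6 form. C9-O8 rises to a double bond and C4-O6 drops to a single bond.

The forecaster reasoned that no acid, base or metal was there to polarize either partner. It expected H9 to leave as a hydride from a carbon with no activating group. It expected H9 to arrive at a carbonyl carbon that should be only modestly electrophilic. The forecaster pictured two strong bonds stretching at once, with charge separation giving little help. It concluded that the barrier should be a hard one to cross. For the overall step, the forecaster argued that alkyl substitution should favour a carbonyl double bond over the saturated carbon-oxygen single bond. It thought that making formaldehyde should cost more than reducing the substituted aldehyde would recover. It concluded that the step should run uphill.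

Now the numbers. Before any of them, note that unless something else is named, an energy here is an electronic energy at ωB97M-V/def2-TZVP on geometries from B3LYP-D3(BJ)/def2-SVP in the gas phase, and a barrier is counted from the separated molecules. The saddle point stands at a 29.3 kcal/mol barrier in electronic energy above the separated molecules at ωB97M-V/def2-TZVP//B3LYP-D3(BJ)/def2-SVP in the gas phase. The blind forecast of 43.0 kcal/mol for the barrier in electronic energy above the separated molecules at ωB97M-V/def2-TZVP//B3LYP-D3(BJ)/def2-SVP in the gas phase was 13.7 kcal/mol too high.

A second zero is available, the complex, and there the calculation has a 37.1 kcal/mol barrier in electronic energy above the complex of the two partners at ωB97M-V/def2-TZVP//B3LYP-D3(BJ)/def2-SVP in the gas phase. How far apart do the two zeros lie on the geometry's own level? Counted from the complex of the two partners the barrier in electronic energy at B3LYP-D3(BJ)/def2-SVP in the gas phase is 12.8 kcal/mol higher than counted from the separated molecules. Keep basis-set superposition in mind: with a double-zeta basis, partners that sit close use each other's basis functions, so the complex and the saddle point both come out a few kcal/mol too low relative to the separated molecules.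

Next question: what does the method do, with the structures left untouched? Here, with the saddle point and the minima on both sides kept as optimised at B3LYP-D3(BJ)/def2-SVP, the barrier in electronic energy above the separated molecules in the gas phase comes to 19.8 kcal/mol at B3LYP-D3(BJ)/def2-SVP, 25.5 kcal/mol at B3LYP-D3(BJ)/def2-TZVP, 28.6 kcal/mol at ωB97X-D/6-311+G(d,p) and 29.3 kcal/mol at ωB97M-V/def2-TZVP. Taken one at a time, set against B3LYP-D3(BJ)/def2-SVP, B3LYP-D3(BJ)/def2-TZVP//B3LYP-D3(BJ)/def2-SVP raises the barrier, counted from the separated molecules, by 5.7 kcal/mol, both in electronic energy in the gas phase. In the same way, set against B3LYP-D3(BJ)/def2-SVP, ωB97X-D/6-311+G(d,p)//B3LYP-D3(BJ)/def2-SVP raises the barrier, counted from the separated molecules, by 8.8 kcal/mol, both in electronic energy in the gas phase.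

Continuum solvent comes last. Going from the gas phase to a conductor-like polarizable continuum model of acetonitrile at B3LYP-D3(BJ)/def2-SVP, in electronic energy, raises the barrier, counted from the separated molecules, by 2.6 kcal/mol; going from the gas phase to the SMD (solvation model based on density) continuum model of acetonitrile at B3LYP-D3(BJ)/def2-SVP, in electronic energy, raises the barrier, counted from the separated molecules, by 1.7 kcal/mol. Then the second solvent: going from the gas phase to a conductor-like polarizable continuum model of toluene at B3LYP-D3(BJ)/def2-SVP, in electronic energy, raises the barrier, counted from the separated molecules, by 1.5 kcal/mol; going from the gas phase to the SMD (solvation model based on density) continuum model of toluene at B3LYP-D3(BJ)/def2-SVP, in electronic energy, moves the barrier, counted from the separated molecules, by 0.9 kcal/mol, which counts as about the same.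

Where does the step lead? The path ends at a 5.8 kcal/mol reaction energy in electronic energy between the minima at the two ends of the path at ωB97M-V/def2-TZVP//B3LYP-D3(BJ)/def2-SVP in the gas phase. The geometry's own level shows a 6.7 kcal/mol reaction energy in electronic energy between the minima at the two ends of the path at B3LYP-D3(BJ)/def2-SVP in the gas phase. The step nets a 2.4 kcal/mol reaction energy in electronic energy between the separate, relaxed molecules of the two sides at ωB97M-V/def2-TZVP//B3LYP-D3(BJ)/def2-SVP in the gas phase. The blind forecast of 7.0 kcal/mol for the reaction energy in electronic energy between the separate, relaxed molecules of the two sides at ωB97M-V/def2-TZVP//B3LYP-D3(BJ)/def2-SVP in the gas phase was 4.6 kcal/mol too high.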